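The bonds come before anything else, and I read them off `C[S@@:8](=[N:9]C(=O)c1ccoc1)[CH:7]1CCC[CH2:1]1>>C[S:8][NH:9]C(=O)c1ccoc1.C1C[CH:7]=[CH:1]C1`. H1-N9 forms. H1-C1 breaks. C7-S8 breaks. C1-C7 rises to a double bond. S8-N9 drops to a single bond.

I check the atoms once more. C7 and C1 are neighbours in the five-membered carbon ring. C7 carries the sulfur, and C1 carries H1. S8 also holds a methyl group and is double-bonded to N9 on the left. N9 bears the acyl group with the furan ring. On the right, the carbon ring has become the alkene, and N9 holds the former H1 and stays on S8.

As drawn, from left to right, this step is a syn elimination of a sulfilimine over five centres, the nitrogen taking the beta hydrogen, giving an alkene and a sulfenamide.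

I am dealing with one saddle point here. The calculation optimised it, and the minima on both sides, at B3LYP-D3(BJ)/def2-SVP. Every other level is a single point on those structures. What does each level give for the barrier? How far does each one stand from the level of the structures? And how do the two sides of the reaction lie against each other?

I settle the convention now: energies are given in electronic energy at B3LYP-D3(BJ)/def2-SVP in the gas phase and a barrier is counted from the reactant at its lowest located minimum, unless something else is named.

I start at the level of the structures, with a barrier of 21.7 kcal/mol above the reactant at its lowest located minimum, in electronic energy at B3LYP-D3(BJ)/def2-SVP in the gas phase.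

Now the single points, one basis set after another. I begin with a barrier of 26.4 kcal/mol above the reactant at its lowest located minimum, in electronic energy at ωB97X-D/def2-SVP//B3LYP-D3(BJ)/def2-SVP in the gas phase. The next basis set brings a barrier of 27.7 kcal/mol above the reactant at its lowest located minimum, in electronic energy at ωB97X-D/6-311+G(d,p)//B3LYP-D3(BJ)/def2-SVP in the gas phase. Then I write down a barrier of 30.9 kcal/mol above the reactant at its lowest located minimum, in electronic energy at ωB97X-D/def2-TZVP//B3LYP-D3(BJ)/def2-SVP in the gas phase. The remaining level brings a barrier of 32.2 kcal/mol above the reactant at its lowest located minimum, in electronic energy at ωB97M-V/def2-TZVP//B3LYP-D3(BJ)/def2-SVP in the gas phase.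

Now the two sides of the reaction, in the same order. The level of the structures gives a reaction energy that comes to -0.3 kcal/mol between the separate, relaxed molecules of the two sides, in electronic energy at B3LYP-D3(BJ)/def2-SVP in the gas phase. I note next a reaction energy that comes to -1.3 kcal/mol between the separate, relaxed molecules of the two sides, in electronic energy at ωB97X-D/def2-SVP//B3LYP-D3(BJ)/def2-SVP in the gas phase. The following basis set brings a reaction energy that comes to -1.3 kcal/mol between the separate, relaxed molecules of the two sides, in electronic energy at ωB97X-D/6-311+G(d,p)//B3LYP-D3(BJ)/def2-SVP in the gas phase. Then I have a reaction energy that comes to 1.7 kcal/mol between the separate, relaxed molecules of the two sides, in electronic energy at ωB97X-D/def2-TZVP//B3LYP-D3(BJ)/def2-SVP in the gas phase. The remaining level brings a reaction energy that comes to 2.8 kcal/mol between the separate, relaxed molecules of the two sides, in electronic energy at ωB97M-V/def2-TZVP//B3LYP-D3(BJ)/def2-SVP in the gas phase.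

That leaves the shifts of the barrier, and I take them level by level, in the order I have used so far. I begin with the basis set of the structures: in electronic energy in the gas phase, the change from B3LYP-D3(BJ)/def2-SVP to ωB97X-D/def2-SVP//B3LYP-D3(BJ)/def2-SVP raises the barrier, counted from the reactant at its lowest located minimum, by 4.7 kcal/mol. On to the next basis set: in electronic energy in the gas phase, the change from B3LYP-D3(BJ)/def2-SVP to ωB97X-D/6-311+G(d,p)//B3LYP-D3(BJ)/def2-SVP raises the barrier, counted from the reactant at its lowest located minimum, by 6.0 kcal/mol. Then the next one: in electronic energy in the gas phase, the change from B3LYP-D3(BJ)/def2-SVP to ωB97X-D/def2-TZVP//B3LYP-D3(BJ)/def2-SVP raises the barrier, counted from the reactant at its lowest located minimum, by 9.2 kcal/mol. I close the list with the remaining level: in electronic energy in the gas phase, the change from B3LYP-D3(BJ)/def2-SVP to ωB97M-V/def2-TZVP//B3LYP-D3(BJ)/def2-SVP raises the barrier, counted from the reactant at its lowest located minimum, by 10.5 kcal/mol.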